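Several groups surround the rhodium in this step: `[Rh+2:6]<-1<-2<-3<-4(<-[cH]5[cH]1[cH]4[cH]3[cH-]25)(<-[n:2]1ccccc1-c1oc(C)c(C(=O)[NH:1]c2nc3c(CCC3)s2)[cH:3]1)[O:5]C(=[O:4])C(C)(C)C>>[Rh+2:6]<-1<-2<-3<-45(<-[O:5]=C([OH:4])C(C)(C)C)(<-[n:2]6c(cccc6)-c6[c:3]5c(c(o6)C)C(=O)[NH:1]c5sc6CCCc6n5)<-[cH]5[cH]1[cH-]4[cH]2[cH]35`. In the starting complex Rh6 holds cyclopentadienyl and pivalate, and the pyridine ring also holds Rh6 through its nitrogen N2. The origin of geometries and energies is a neural network potential named OrbMol v2. The pyridine carbon beside N2 carries a furan ring. Furan carbon C3, which bears H3, stands between the carbon joined to the pyridine and the carbon joined to the amide carbonyl. The amide nitrogen carries H1 and a thiazole ring fused to a cyclopentane ring. The pivalate holds Rh6 through O5, while its other oxygen, O4, stays off the metal in the drawing.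

In kind, the step is a metalation of an aromatic carbon by rhodium, with the proton passed to a bound carboxylate. As drawn, Rh6-C3 and H3-O4 form, and C3-H3 breaks. The end drawing closes a new ring through Rh6, N2, the pyridine carbon, the furan carbon and C3, and the pivalate has become pivalic acid, still attached to Rh6 through O5. At the start C3 touches Rh6, though the drawing shows no bond. This is a single step of the cycle, from a complex treated as already formed. Opening the carboxylate chelate comes before this step and is not in the barrier. The whole bears a single positive charge overall, and the counterion was left out.

The drawing leaves several questions open. How far does C3 stand from Rh6 at each point? At which point is H3 shared between C3 and O4, and along what line does it travel? Does H1 stay near O4? Do N2 and O5 keep their hold on the metal, and what angles does C3 make with them? What does the passage cost in energy, and where does the second minimum lie?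

In the first minimum Rh6-C3 is 2.46 Å, at the saddle point 2.17 Å, in the second minimum 2.03 Å. C3-H3 goes from 1.08 Å in the first minimum to 1.29 Å at the saddle point, and H3-O4 runs from 1.35 Å in the transition state to 0.98 Å in the second minimum. At the transition state the angle C3-H3-O4 comes to 171°. H1···O4 moves from 1.9 Å in the first minimum to 2.1 Å at the saddle point and to 3.1 Å in the second minimum. Rh6-N2 moves from 2.10 Å in the first minimum to 2.12 Å in the transition structure and to 2.12 Å in the second minimum, and Rh6-O5 runs from 2.03 Å through 2.08 Å at the saddle point to 2.14 Å. The angle O5-Rh6-C3 measures 97° at the saddle. The angle N2-Rh6-C3 runs from 79° in the transition state to 78° in the second minimum.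

OrbMol v2 imitates ωB97M-V/def2-TZVPD, and a small network trained at this level on like steps corrected the electronic energies. Zero-point energy is not part of the electronic energies, while a hydrogen moves in this step. Gas-phase electronic energy is meant, counted from the first minimum. The step crosses a 5.9 kcal/mol barrier. The barrier belongs to a single initial conformer. The second minimum sits 12.3 kcal/mol below the first, which leaves a return barrier of 18.2 kcal/mol.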